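Methoxy member: `N#C[C:2]#[N+:3][O-:1].CO/[CH:8]=[CH:5]\C>>CO[C@H:8]1[O:1][N:3]=[C:2](C#N)[C@H:5]1C`

Cyano member: `N#C[C:2]#[N+:3][O-:1].C/[CH:5]=[CH:8]\C#N>>C[C@@H:5]1[C:2](C#N)=[N:3][O:1][C@@H:8]1C#N`

Taken from left to right as drawn, the one reaction is a 1,3-dipolar cycloaddition of a nitrile oxide to an alkene and so is the other.

Same in both: the left-hand side holds the nitrile oxide, with C2, N3 and O1 in a row and a cyano group on C2, plus an alkene whose double bond is C5-C8, with a methyl group on C5. The right-hand side of each is one molecule, a five-membered ring that runs C2, N3, O1, C8, C5 and closes back on C2. Two bonds are new there: C2-C5 and O1-C8. As drawn, no bond is gone outright. C5-C8 drops to a single bond, C2-N3 is drawn triple on the left-hand side and double on the right-hand side, and the formal charges on N3 and O1 are gone.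

The one changed group sits on C8. The methoxy member has a methoxy group there; the cyano member has a cyano group there, a second one apart from the one on C2. On the left-hand side, C8 is an alkene carbon. On the right-hand side, it is the ring carbon bonded to O1 and C5. On both sides, then, the changed group stands directly on an atom whose bonds change.

The same structures, those optimised at B3LYP-D3(BJ)/def2-SVP, are used at both levels; a reaction energy is, for both members, the difference between the separate, relaxed molecules of the two sides, left-hand side subtracted from right-hand side; neither the kind of energy nor the medium changes: each number is an electronic reaction energy in the gas phase; lower means further towards the negative; at 1.0 kcal/mol or less apart, two reaction energies are too close to call.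

The methoxy member has a reaction energy of -47.9 kcal/mol at B3LYP-D3(BJ)/def2-SVP, the cyano member one of -32.1 kcal/mol; the methoxy member's reaction energy is the lower of the two, by 15.8 kcal/mol.

Taken at B3LYP-D3(BJ)/def2-TZVP, the reaction energy is -44.4 kcal/mol in the methoxy member's case and -29.3 kcal/mol in the cyano member's; the difference comes to 15.1 kcal/mol, and the lower value belongs to the methoxy member.

The difference, the cyano member's reaction energy less the methoxy member's, is what a formal exchange would cost or give: the cyano member's reaction forwards together with the methoxy member's backwards.

Putting B3LYP-D3(BJ)/def2-TZVP in place of B3LYP-D3(BJ)/def2-SVP shifts the methoxy member's reaction energy by +3.5 kcal/mol and the cyano member's by +2.8 kcal/mol; the difference was +15.8 kcal/mol and becomes +15.1 kcal/mol: a change of 0.7 kcal/mol.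

The count for this class covers 865 pairs built from 961 reactions: 0.5 kcal/mol is the median size of a difference's change, 4.4 kcal/mol that of a reaction energy's shift; in eight pairs out of ten the change is 0.9 kcal/mol or less; a lower member is named at B3LYP-D3(BJ)/def2-SVP in 624 pairs; at B3LYP-D3(BJ)/def2-TZVP that member stays lower in 541, gives way in none, and the call is too close in 83; this pair is part of that count.

In the case of one more pair from this class, take the difference as it stands at B3LYP-D3(BJ)/def2-SVP and use that value at B3LYP-D3(BJ)/def2-TZVP: eight pairs out of ten stay within 0.9 kcal/mol; the lower member stays the lower in 541 of 624 pairs that can be ranked; single reaction energies are shifted at least twice as much, 4.4 kcal/mol against 0.5 kcal/mol in the median; agreement between the two settings is counted; the accuracy of either level is a separate matter.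

This pair's own difference changes by 0.7 kcal/mol between the two settings, within the rule's 0.9 kcal/mol; the ranking is the same both times: the methoxy member lies lower at B3LYP-D3(BJ)/def2-SVP and at B3LYP-D3(BJ)/def2-TZVP.

How often such an estimate holds was counted on some computed cases of the class; for further cases it may hold less often.

B3LYP-D3(BJ)/def2-TZVP puts the reaction energies too high: on the same geometries ωB97M-V/def2-TZVP gives -58.6 kcal/mol for the methoxy member and -43.4 kcal/mol for the cyano member.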